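`[H]/N=[C:7](/C)[NH:3][CH:4]=[O:1]`

What happens to the atoms of this molecule, and how high is the barrier of the step?

Start from the drawing, where C7 carries a methyl group and an imine nitrogen, and N3 joins C7 to the formyl carbon C4: `[H]/N=[C:7](/C)[NH:3][CH:4]=[O:1]>>[H]/N=[C:7](/C)[O:1]/[CH:4]=[N:3]/[H]`. A carbon-oxygen bond forms, a carbon-nitrogen bond breaks, a carbon-nitrogen single bond becomes a double bond and a carbon-oxygen double bond becomes a single bond: this pattern the step shares with the other members of its class, steps that start from one molecule, all from two public data sets, all recomputed at one level. The sorting looks at the changing bonds and at which of them share an atom, at nothing beyond in the molecule; the members hold up to 10 non-hydrogen atoms.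

The reactant is one open chain. C7 is the central carbon of an amidine unit: it has a double bond to the imine nitrogen, which bears a hydrogen, a single bond to the methyl group and a single bond to N3. N3 bears one hydrogen and is bonded to C7 on one side and to C4 on the other. C4 bears one hydrogen and a double bond to O1, and O1 is bonded to C4 alone. Between O1 and C7 stand C4 and N3 in the chain.

In this step the new bond C7-O1 forms, N3-C7 breaks, N3-C4 rises to a double bond, and C4-O1 drops to a single bond. At the saddle point the reacting atoms C7, O1, C4 and N3 form a ring of four atoms. The product is two imine units joined through O1: C7 bears O1 where it bore N3, C4 bears a single bond to O1 and a double bond to N3, and N3, with its hydrogen, ends the chain.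

One level throughout, B3LYP-D3(BJ)/def2-SVP, geometries and harmonic frequencies included; 298.15 K, an ideal gas at 1 atm; in this class one molecule passes through the saddle point; each barrier is taken from the minimum at the reactant end of the path. To reach a free energy of activation the electronic barrier is corrected for zero-point energy, for thermal enthalpy and, through minus the temperature times its change, for entropy. This step's barrier: 50.3 kcal/mol in electronic energy, 47.9 kcal/mol in free energy; the correction is -2.4 kcal/mol. 111 steps counted for the class: a median correction of -2.3 kcal/mol, four in five between -3.1 kcal/mol and -1.1 kcal/mol; this step's correction lies inside that range. A margin of 1.2 kcal/mol around the electronic barrier less 2.3 kcal/mol took in at least four in five of these steps: keep it for a further step. Applied here the rule yields 48.0 kcal/mol, the calculation 47.9 kcal/mol; that leaves 0.1 kcal/mol, which is inside the margin.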